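Bonds to make and break, read from `CC(C)[C:4]([C:3](C)=[O:2])=[C:1]=[O:8].C[C:6]#[CH:9]>>CC(C)[c:4]1[c:3](C)[o:2][c:6](C)[cH:9][c:1]1=[O:8]`: O2-C6 and C1-C9 form, and no bond breaks outright. The step drawn here, read from left to right, is a [4+2] cycloaddition of an alpha-oxoketene with an alkyne to a 4H-pyran-4-one.

Notes on the partners. The oxoketene `CC(C)[C:4]([C:3](C)=[O:2])=[C:1]=[O:8]` has C4 at its centre. C4 carries an isopropyl group, is singly bonded to C3 and doubly bonded to C1. C3 is a ketone carbon, with a methyl group and a double bond to O2. C1 is the ketene carbon: it has only two neighbours, C4 and O8, with a double bond to each. Reading from O2 through C3 and C4 to C1 gives a chain of four atoms, with double bonds at O2-C3 and C4-C1 and a single bond at C3-C4. The ends of that chain are O2 and C1.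

The alkyne `C[C:6]#[CH:9]` is propyne. C6 carries a methyl group, C9 carries a hydrogen, and a triple bond joins them.

The pairing as drawn: O2 bonds to C6, the carbon with the methyl group, and C1 bonds to C9, the carbon with the hydrogen. Inside the chain, O2-C3 drops to a single bond, C4-C1 drops to a single bond, and C3-C4 rises to a double bond. The triple bond C6-C9 becomes a double bond. Every atom of both molecules ends up in the product, and no hydrogen changes its carbon.

New in `C[c:6]1[cH:9][c:1](=[O:8])[c:4](C(C)C)[c:3](C)[o:2]1` is a six-membered ring of O2, C3, C4, C1, C9 and C6, closed by the two new bonds. O2 is now the ring oxygen, bonded to C3 and C6. C1 has three neighbours, C4, C9 and O8, and is the ring carbonyl carbon. The methyl groups stay on C3 and C6, and the isopropyl group stays on C4.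

Both barriers count from the separated molecules, at B3LYP-D3(BJ)/def2-SVP, with geometries and harmonic frequencies of that level, as ideal gases at 298.15 K and 1 atm each; in this class two molecules meet at the saddle point. The Gibbs free energy of activation is the electronic barrier plus the changes in zero-point energy and thermal enthalpy, plus the entropy term, which is minus the temperature times the change in entropy. 16.5 kcal/mol in electronic energy, 29.4 kcal/mol in free energy: a correction of +12.9 kcal/mol. The entropy term alone comes to +12.6 kcal/mol: at the saddle point two molecules move as one unit, and free motion has turned into vibration. In the 239 reactions counted for this class the median correction is +12.7 kcal/mol, four in five from +11.4 kcal/mol to +13.9 kcal/mol; here it lies inside that range. What to try on a further reaction of the class: add 12.7 kcal/mol, allow a margin of 1.3 kcal/mol; at least four cases in five stayed inside that. 16.5 kcal/mol plus 12.7 kcal/mol makes 29.2 kcal/mol; computed: 29.4 kcal/mol; the gap, 0.2 kcal/mol, lies inside the margin.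

How often such an estimate holds was counted on some computed cases of the class; for further cases it may hold less often.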